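How does the barrier of the step `[H]/N=[C:8](/C)[O:7][C:4](=C)[NH2:3]>>[H]/N=[C:8](/C)[NH2:3].C=[C:4]=[O:7]` differ between two kinds of calculation, and what is to be allowed for on a next step of its class? In this step, as in every member of its class, a carbon-nitrogen bond forms, a carbon-nitrogen bond breaks, a carbon-oxygen bond breaks and a carbon-oxygen single bond becomes a double bond; the members are steps that start from one molecule, all from two public data sets and recomputed here. Of a structure only the changing bonds, and which of them have an atom in common, decide on membership; 10 non-hydrogen atoms is the largest member's size.

C8 carries a methyl group and a doubly bonded imine nitrogen that bears one hydrogen, and its third neighbour is O7. C4 carries a methylene end through a double bond and the amino group of N3, and its third neighbour is the same O7. The reactant is one open-chain molecule in which O7 is the sole link between the two carbon centres, so it falls into two molecules once that link is gone. Neither C8 nor C4 bears a hydrogen, and N3 bears two. In the step, C4-N3 breaks and C8-N3 forms, which passes the amino group from C4 to C8. C8-O7 breaks, and C4-O7 rises to a double bond. At the saddle point C8, O7, C4 and N3 form a ring of four atoms. The products are acetamidine, in which C8 now bears N3 in place of O7, and ketene, in which C4 now bears O7 as a doubly bonded oxygen opposite its methylene end.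

Both barriers are electronic energies in the gas phase, counted from the minimum at the reactant end of the path, on geometries from B3LYP-D3(BJ)/def2-SVP. From B3LYP/def2-SVP to B3LYP-D3(BJ)/def2-SVP this step's barrier goes from 46.2 kcal/mol to 45.4 kcal/mol: by -0.8 kcal/mol. Of its class 128 steps are computed alike: for them that move has a median of -0.9 kcal/mol, and eight of ten lie between -2.0 kcal/mol and -0.4 kcal/mol: this step lies inside that span. A median move of -0.9 kcal/mol is less than the scatter around it: the allowance counts for more than the median; the barrier at B3LYP-D3(BJ)/def2-SVP of a next step computed alike is estimated by its barrier at B3LYP/def2-SVP with the class's median added, give or take 1.1 kcal/mol: it held in eight of ten or more of these steps. Taken as it is, this step's barrier at B3LYP/def2-SVP misses the one at B3LYP-D3(BJ)/def2-SVP by 0.8 kcal/mol; with the median added the sum reads 45.3 kcal/mol and misses by 0.1 kcal/mol: within the allowance. This step belongs to the 128 steps counted.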